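Notes to self on the vinyl shift in `C=[CH:1][CH2:8][NH:2]/[C:6](N)=[CH:5]/N`, giving `C=[CH:1][C@@H:5](N)/[C:6](N)=[NH+:2]\[CH2-:8]`.

Start with what the drawings show. C1 is the inner carbon of a vinyl group and is bonded to the methylene carbon C8. C8 hangs on N2, which carries one hydrogen. N2 is attached to C6, and C6 also bears an amino group. C6 is double-bonded to C5, and C5 has an amino group of its own plus one hydrogen. The chain C1, C8, N2, C6, C5 links the two carbons that trade places as partners of C1. In the product the vinyl carbon sits on C5, which is now a stereocentre with four different neighbours. C8 is drawn as a terminal methylene with a negative formal charge, next to N2 with a positive one. The bookkeeping: C5-C1 forms, C8-C1 breaks, C6-C5 drops to a single bond, and N2-C6 rises to a double bond.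

Now the expectations from the structures alone. The forecaster reasoned that a product with a bare carbanion beside a positive nitrogen would be very costly in the gas phase. It reasoned that the step should therefore be strongly uphill, so the transition state should be late. The forecaster pictured C5 as the attacking carbon, pushed by the neighbouring nitrogens. It expected the new bond to C1 to shorten well before the old bond to C8 would give way. From that it inferred that the path would run in two stages through one saddle point, bond making and then bond breaking. The barrier was expected to exceed the cost of making the carbanion, with a further charge expected for moving a vinyl carbon through a cyclic arrangement.

On to the calculation. Conventions, stated once: barriers are counted from the minimum at the reactant end of the path; unless something else is named they are given in electronic energy, in the gas phase, at B3LYP-D3(BJ)/def2-SVP. Also, by bond order is meant the Wiberg bond order in the IAO basis.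

What to look at on the way up is the pair of bonds at C1, the one coming in from C5 and the one still tied to C8. In the calculation, at 26% of the stretch of the path in which the bonds change the electronic energy at B3LYP-D3(BJ)/def2-SVP in the gas phase is 39.8 kcal/mol above the minimum at the reactant end of the path, with C5-C1 at 1.90 Å (bond order 0.47), C8-C1 at 1.55 Å (0.95).

Where is the top? The optimised path has the transition state lies at 69% of the stretch of the path in which the bonds change. The climb comes out as a 51.6 kcal/mol barrier in electronic energy above the minimum at the reactant end of the path at B3LYP-D3(BJ)/def2-SVP in the gas phase. A single-point check on the same geometries yields a 57.4 kcal/mol barrier in electronic energy above the minimum at the reactant end of the path at ωB97M-V/def2-TZVP//B3LYP-D3(BJ)/def2-SVP in the gas phase. On the height, the blind forecast of 55.0 kcal/mol for the barrier in electronic energy above the minimum at the reactant end of the path at B3LYP-D3(BJ)/def2-SVP in the gas phase came out 3.4 kcal/mol too high.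

Position of the saddle point: the blind forecast that the transition state would be late holds: judged by how far the bond changes have come, the transition state is late.

Next question is which of the two bonds at C1 moves when. C5-C1 is half changed at 27% of the stretch of the path in which the bonds change, and C8-C1 is half changed at 69% of that stretch. As for the sequence, the blind forecast that C5-C1 would change before C8-C1 along the path holds: along the path C8-C1 lags behind C5-C1.

Then the number of stages. The forecast that the path would run in two stages does not hold: the path has a single stage.

Last thing to check is the product end, where C8 has let go of C1 and the question is what energy remains: at 99% of the stretch of the path in which the bonds change the electronic energy at B3LYP-D3(BJ)/def2-SVP in the gas phase is 44.6 kcal/mol above the minimum at the reactant end of the path, with C5-C1 at 1.53 Å (bond order 0.98), C8-C1 at 2.53 Å (0.11).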